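`O=c1o[cH:6][cH:7][c:1](C(F)(F)F)[cH:9]1.CO[C:2]#[CH:5]>>CO[C:2]1=[CH:5][C@@H:6]2OC(=O)[C@H:9]1[C:1](C(F)(F)F)=[CH:7]2`

`O=c1o[cH:6][cH:7][c:1](C(F)(F)F)[cH:9]1.[CH:2]#[CH:5]>>O=C1O[C@@H:6]2[CH:7]=[C:1](C(F)(F)F)[C@H:9]1[CH:2]=[CH:5]2`

Read from left to right, both reactions drawn here are of one class: each is a Diels-Alder reaction of a 2-pyrone with an alkyne.

The methoxy member and the hydrogen member share one diene, the pyrone `O=c1[cH:9][c:1](C(F)(F)F)[cH:7][cH:6]o1`, a six-membered lactone ring with a trifluoromethyl group. Going round the ring from the ring oxygen, the atoms are C6, C7, C1, which bears the trifluoromethyl group, C9 and the carbonyl carbon, which closes the ring back to the oxygen. C6 and C9 are the ends of the diene: C6 is bonded to the ring oxygen and C9 to the carbonyl carbon. The partner in each member is a terminal alkyne with the triple bond C2-C5, and C5 carries a hydrogen in both. In both reactions two bonds form, C9-C2 and C6-C5, and no bond breaks. C2-C5 becomes a double bond, C1-C7 rises to a double bond, and C9-C1 and C7-C6 each drop to a single bond. The one group that is changed stands on C2, an atom that gains a bond: a methoxy group in the methoxy member, `[CH:5]#[C:2]OC`, and a hydrogen in the hydrogen member, `[CH:2]#[CH:5]`. The products are `CO[C:2]1=[CH:5][C@H:6]2[CH:7]=[C:1](C(F)(F)F)[C@@H:9]1C(=O)O2` for the methoxy member and `O=C1O[C@H:6]2[CH:5]=[CH:2][C@@H:9]1[C:1](C(F)(F)F)=[CH:7]2` for the hydrogen member. Each is a bridged bicyclic lactone with C6 and C9 as bridgeheads, joined by three bridges: the C1-C7 unit, the C2-C5 unit and the lactone oxygen with its carbonyl carbon.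

Every barrier below is computed at B3LYP-D3(BJ)/def2-SVP in the gas phase; both kinds of energy are asked on one set of geometries, optimised at B3LYP-D3(BJ)/def2-SVP, with the harmonic frequencies from there; which barrier is the lower is said only for gaps over 1.0 kcal/mol; both members' barriers are counted from the separated molecules; the zero-point-corrected energy is the electronic energy plus the zero-point energy of the harmonic vibrations. In electronic energy the barrier is 16.8 kcal/mol for the methoxy member and 17.7 kcal/mol for the hydrogen member; at 0.9 kcal/mol apart the two are too close to call. For the methoxy member the barrier in the zero-point-corrected energy is 17.4 kcal/mol, for the hydrogen member it is 18.7 kcal/mol; the gap is 1.3 kcal/mol, and the lower barrier is the methoxy member's. The methoxy member's barrier moves by +0.6 kcal/mol from electronic energy to the zero-point-corrected energy, the hydrogen member's by +1.0 kcal/mol; the gap between the two, counted as the hydrogen member's barrier less the methoxy member's, changes from +0.9 kcal/mol to +1.3 kcal/mol, by 0.4 kcal/mol. Across 533 counted pairs of 315 reactions in this class, barriers move by 0.7 kcal/mol in the median, gaps by 0.2 kcal/mol, each taken without its sign; in eight of ten pairs the gap moves by 0.3 kcal/mol at most; the order that is called in electronic energy, in 344 pairs, stands in the zero-point-corrected energy in 336, is turned round in none and is too close to call in 8; the count holds this pair too. For a further pair of this class, take the gap in electronic energy as the estimate of the gap in the zero-point-corrected energy, usually to within 0.3 kcal/mol; the barriers themselves move at least twice as far: 0.7 kcal/mol in the median against 0.2 kcal/mol; these numbers are on the change of the kind of energy alone, not on how true the harmonic treatment is. Worked on this pair: a move of 0.4 kcal/mol, beyond the 0.3 kcal/mol that eight of ten keep; and an order that cannot be called in electronic energy is called in the zero-point-corrected energy: the lower barrier is the methoxy member's.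

How often such an estimate holds was counted on some computed cases of the class; for further cases it may hold less often.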